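`C[CH:8](C)[C:2]1([N+:6](=[O:7])[O-:4])CCCC1`

Begin with only what the drawing can vouch for. C2 belongs to a ring of five carbons and carries the nitro group through C2-N6. Its neighbour C8 carries two methyl groups and the hydrogen H8. The step as drawn is `C[CH:8](C)[C:2]1([N+:6](=[O:7])[O-:4])CCCC1>>C[C:8](C)=[C:2]1CCCC1.[N:6](=[O:7])[OH:4]`. As drawn, from left to right, this step is a five-centre loss of nitrous acid from a nitroalkane. Reading across the arrow, H8-C8 breaks, C2-N6 breaks and H8-O4 forms, and C8-C2 rises to a double bond.

What does the drawing leave open? It leaves open how high the saddle point lies, how far apart the two sides stand, and how much each of those numbers depends on the level of theory. The saddle point and the minima on both sides were optimised at B3LYP-D3(BJ)/def2-SVP, and every other level here is a single point on those structures. What follows is electronic energy at B3LYP-D3(BJ)/def2-SVP in the gas phase, with each barrier counted from the reactant at its lowest located minimum, wherever nothing else is named.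

So, how high is the saddle point? The calculation gives a barrier of 41.6 kcal/mol in electronic energy above the reactant at its lowest located minimum at B3LYP-D3(BJ)/def2-SVP in the gas phase. And the two sides? Between them stands a reaction energy that comes to 25.1 kcal/mol in electronic energy between the separate, relaxed molecules of the two sides at B3LYP-D3(BJ)/def2-SVP in the gas phase.

Can one level be trusted to speak for the others? Keep the functional and change the basis set, which leads to B3LYP-D3(BJ)/6-31G(d). Here the saddle point comes out with a barrier of 42.7 kcal/mol in electronic energy above the reactant at its lowest located minimum at B3LYP-D3(BJ)/6-31G(d)//B3LYP-D3(BJ)/def2-SVP in the gas phase. From B3LYP-D3(BJ)/def2-SVP to B3LYP-D3(BJ)/6-31G(d)//B3LYP-D3(BJ)/def2-SVP the barrier, counted from the reactant at its lowest located minimum, rises by 1.1 kcal/mol; both barriers are in electronic energy in the gas phase. For the two sides, this single point brings a reaction energy that comes to 24.3 kcal/mol in electronic energy between the separate, relaxed molecules of the two sides at B3LYP-D3(BJ)/6-31G(d)//B3LYP-D3(BJ)/def2-SVP in the gas phase.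

What happens with another functional on another basis set? The next single point yields a barrier of 42.2 kcal/mol in electronic energy above the reactant at its lowest located minimum at PBE0-D3(BJ)/def2-TZVP//B3LYP-D3(BJ)/def2-SVP in the gas phase. From B3LYP-D3(BJ)/def2-SVP to PBE0-D3(BJ)/def2-TZVP//B3LYP-D3(BJ)/def2-SVP the barrier, counted from the reactant at its lowest located minimum, moves by 0.6 kcal/mol: the two values count as about the same; both barriers are in electronic energy in the gas phase. Its figure for the two sides is a reaction energy that comes to 22.6 kcal/mol in electronic energy between the separate, relaxed molecules of the two sides at PBE0-D3(BJ)/def2-TZVP//B3LYP-D3(BJ)/def2-SVP in the gas phase.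

One functional remains to be asked, on two basis sets. The calculation arrives at a barrier of 46.6 kcal/mol in electronic energy above the reactant at its lowest located minimum at M06-2X/6-311+G(d,p)//B3LYP-D3(BJ)/def2-SVP in the gas phase. From B3LYP-D3(BJ)/def2-SVP to M06-2X/6-311+G(d,p)//B3LYP-D3(BJ)/def2-SVP the barrier, counted from the reactant at its lowest located minimum, rises by 5.0 kcal/mol; both barriers are in electronic energy in the gas phase. The two sides stand at a reaction energy that comes to 22.6 kcal/mol in electronic energy between the separate, relaxed molecules of the two sides at M06-2X/6-311+G(d,p)//B3LYP-D3(BJ)/def2-SVP in the gas phase.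

What of the second basis set? The saddle point now has a barrier of 46.8 kcal/mol in electronic energy above the reactant at its lowest located minimum at M06-2X/def2-TZVP//B3LYP-D3(BJ)/def2-SVP in the gas phase. From B3LYP-D3(BJ)/def2-SVP to M06-2X/def2-TZVP//B3LYP-D3(BJ)/def2-SVP the barrier, counted from the reactant at its lowest located minimum, rises by 5.2 kcal/mol; both barriers are in electronic energy in the gas phase. Across the arrow, the last single point has a reaction energy that comes to 20.1 kcal/mol in electronic energy between the separate, relaxed molecules of the two sides at M06-2X/def2-TZVP//B3LYP-D3(BJ)/def2-SVP in the gas phase.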